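For the step `O1[C@]2([C@@H:2](OC(C)=O)[CH:7]=[CH:8]O2)C=C/C1=C/C#CC#CC.[O:5][N:3]1C(c2ccccc2C1=O)=O>>C(=O)(O[C:2]1[CH:7]=[CH:8]O[C@]21O/C(=C\C#CC#CC)C=C2)C.c12C([N:3](C(c1cccc2)=O)[OH:5])=O`, how high does the barrier lie, and what are the C2-H2 and H2-O5 distances at the saddle point?

The forecaster thought of the phthalimide oxyl as an electrophilic oxygen-centred radical that would draw density from the C2-H2 bond as it breaks. It reasoned that H2 should move between C2 and O5 in a nearly linear arrangement. The forecaster expected C2 to be well set up to donate this hydrogen. It argued that the radical developing at C2 should spread over C2, C7 and C8 and gain from the enol ether oxygen. The acetoxy oxygen on C2 was thought to add a further stabilization through its lone pair, though its carbonyl group should withdraw some of that donation. The forecaster judged that the five-membered ring would keep the breaking bond reasonably aligned with the pi system. It concluded that the C2-H2 bond should be weak.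

Against this, the forecaster expected the adjacent spiro ketal carbon to impede the approach slightly. It reasoned that the two electronegative oxygens on that carbon would lower the hydridic character of H2 and work against the polar match. It also reasoned that the attraction between the associated partners would have to be partly given up. The forecaster judged the barrier from these opposing points. At the transition state the forecaster expected H2 to stand almost equally distant from C2 and O5. The forecaster had the drawings, the bonds that change, the method and what was asked, and no number.

As drawn, C2 of the substrate carries H2 and an acetoxy group, and C8-C7 is the double bond of its five-membered ring. In the product, C2 has lost H2 and O5 bears it.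

As drawn, the step is a hydrogen atom transfer to the phthalimide N-oxyl radical.

Now the energies. Gas-phase electronic energy is meant, counted from the complex of both partners. OrbMol v2 (a neural network potential) yielded both geometries and energies. The potential was fitted to ωB97M-V/def2-TZVPD. Every electronic energy carries a correction from a small network trained on similar steps at the potential's target DFT level.

For the step as drawn, the computation finds an energy of reaction of 1.2 kcal/mol, from start to end of the path, the products staying together as one complex. The climb comes out as a barrier of 21.1 kcal/mol. The blind forecast of 12.0 kcal/mol for the barrier proved 9.1 kcal/mol too low. The barrier is counted from a single conformer and arrangement of the partners, and a lower one is not ruled out.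

Now the geometries, bond by bond. Within the five-membered ring, the three structures show C7-C2 measuring 1.50 Å at the path's reactant end, a C7-C2 distance of 1.46 Å in the transition structure and a C7-C2 distance of 1.38 Å at the product end of the path. Its neighbour in the ring has C8-C7 of length 1.32 Å at the path's start, a C8-C7 distance of 1.34 Å at the saddle point and a C8-C7 distance of 1.38 Å at the product end. The oxyl partner has an N3-O5 distance of 1.25 Å at the path's reactant end, an N3-O5 distance of 1.32 Å in the transition state and an N3-O5 distance of 1.36 Å at the path's end.

The breaking bond comes next, with C2-H2 at 1.09 Å at the start of the path and a C2-H2 distance of 1.29 Å at the transition state. The forecast of 1.27 Å for C2-H2 ended up 0.02 Å too short.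

The forming bond has H2-O5 measuring 0.98 Å in the path's last minimum and an H2-O5 distance of 1.25 Å in the transition structure. The guess of 1.25 Å for H2-O5 was right to the printed digit. Electronic energies contain no zero-point energy, while a hydrogen moves in this step.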